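What can be read off the drawing before any number is asked for? The starting structure is `CC(C)(C)[C:9]([O:3][CH2:7][CH:1]=[CH2:2])=[CH2:5]`. O3 is bonded to C9 on one side and to the methylene carbon C7 on the other. C9 bears a tert-butyl group and is doubly bonded to the methylene end C5. C7 is joined to C1, which carries one hydrogen and is doubly bonded to the methylene end C2. The two ends that must meet, C5 and C2, bear hydrogens only; the one large group sits on C9, an atom of the reacting chain where no bond is made or cut.

Which bonds have to change? The product is `CC(C)(C)[C:9](=[O:3])[CH2:5][CH2:2][CH:1]=[CH2:7]`. C5-C2 forms and O3-C7 breaks. C9-O3 rises to a double bond, and so does C7-C1. C5-C9 drops to a single bond, and so does C1-C2. At the transition state the reacting atoms form a ring of six atoms, and here lies the fork: the same bonds change on both paths, and the ring is a chair on one and a boat on the other.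

What would one say from the structures alone? The forecaster reasoned that a chair should let the two three-atom fragments stagger around the ring. It thought that a boat would set C1 and C9 over one another and bring their attached groups into eclipsing contact. It reasoned further that the ends of the two developing double bonds would interact out of phase across the ring in the boat. The tert-butyl group was thought to find an outward place in the chair and to come near C1 and its hydrogen in the boat, which should widen the gap somewhat. The forecaster saw nothing in the structure that could bring the two shapes closer. The forecaster expected that the chair path would have the lower barrier, and it guessed a value for the gap between the two barriers.

Before an energy can be quoted its convention has to be known: barriers are counted from the reactant at its lowest located minimum; unless something else is named they are given in electronic energy, in the gas phase, at ωB97M-V/def2-TZVP//B3LYP-D3(BJ)/def2-SVP. On the order of the two barriers, the blind forecast that the chair path would have the lower barrier holds: the barrier in electronic energy above the reactant at its lowest located minimum at ωB97M-V/def2-TZVP//B3LYP-D3(BJ)/def2-SVP in the gas phase on the chair path, 34.2 kcal/mol, is lower than that on the boat path, 36.8 kcal/mol. As to its size, the blind forecast of 6.0 kcal/mol for the gap by which the chair path would lie below the other, both barriers taken in electronic energy above the reactant at its lowest located minimum at ωB97M-V/def2-TZVP//B3LYP-D3(BJ)/def2-SVP in the gas phase, came out 3.4 kcal/mol too large.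

How is the fork decided in the calculation? The chair path is favoured over the boat path, of the paths computed, and the barrier in electronic energy above the reactant at its lowest located minimum at ωB97M-V/def2-TZVP//B3LYP-D3(BJ)/def2-SVP in the gas phase of the boat path lies 2.6 kcal/mol above that of the chair path. Does the end point tell the paths apart? Both lead to one product, and the reaction energy in electronic energy between the separate, relaxed molecules of the two sides at ωB97M-V/def2-TZVP//B3LYP-D3(BJ)/def2-SVP in the gas phase on the chair path, -20.3 kcal/mol, and that on the boat path, -20.3 kcal/mol, are about the same.

What then sets the two saddle points apart? To ask how far a bond has come one needs a measure: by bond order is meant the Wiberg bond order in the IAO basis, at B3LYP-D3(BJ)/def2-SVP. Where along the way do the saddle points lie? The transition state is central in both paths. Which of the two bonds has come further? At the chair transition state, C5-C2 is less advanced than O3-C7, and at the boat transition state, C5-C2 is less advanced than O3-C7. What is shared between the shapes? The two paths are about the same in the mean share of their change in bond order that the two forming and breaking bonds have made and the share of its change in bond order that C5-C2 has made, all at the transition state. The breaking bond is where they part: the share of its change in bond order that O3-C7 has made at the chair transition state, 50%, is smaller than that at the boat transition state, 56%. How evenly do all six bonds change? The optimised chair structure has a synchronicity of 0.76 at the chair transition state, and the boat structure has a synchronicity of 0.71 at the boat transition state.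

One question remains: what do the barriers look like at the level of the geometries themselves? There the barrier in electronic energy above the reactant at its lowest located minimum at B3LYP-D3(BJ)/def2-SVP in the gas phase on the chair path, 28.7 kcal/mol, is lower than that on the boat path, 30.4 kcal/mol.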